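What can I read off this drawing of a bicyclic molecule that sheds ethene, and what correction belongs on its reaction energy?

Take the step as drawn: `N#C[C:4]1=[C:7](C#N)[C@H:2]2[CH2:5][CH2:1][C@@H:11]1[CH:3]=[C:9]2c1ccccc1F>>N#C[c:4]1[c:7](C#N)[cH:2][c:9](-c2ccccc2F)[cH:3][cH:11]1.[CH2:5]=[CH2:1]`.

The step drawn here, read from left to right, is a retro-Diels-Alder loss of an alkene from a bicyclooctadiene to an arene.

Start with the groups around the reacting atoms. C2 and C11 are the bridgehead carbons, and each carries one hydrogen. Cyano groups sit on C7 and C4, the carbons next to C2 and C11, and C7 and C4 share a double bond. C9, also bonded to C2, carries an ortho-fluorophenyl group. C3, also bonded to C11, carries a hydrogen and shares a double bond with C9. The methylene carbons C5 and C1 form the third bridge between C2 and C11, and they carry hydrogens alone.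

Now walk across to the product side, where two molecules stand. C2-C5 and C11-C1 break, and no new bond joins two atoms that were unbonded in the reactant. The methylene pair leaves as ethene, `[CH2:5]=[CH2:1]`, in which C1-C5 rises to a double bond. The other molecule is `N#C[c:4]1[cH:11][cH:3][c:9](-c2ccccc2F)[cH:2][c:7]1C#N`, a benzene ring made of C4, C7, C2, C9, C3 and C11 in that order. In that ring C2-C7, C2-C9, C4-C11 and C11-C3 gain double-bond character, while C7-C4 and C3-C9 give up part of theirs.

Geometries, harmonic frequencies and energies are all computed at B3LYP-D3(BJ)/def2-SVP in the gas phase; for both reaction energies the reactant side's energy is taken off the product side's: a difference between the separate, relaxed molecules of the two sides; in this class one molecule becomes two.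

For this step the calculation gives a reaction energy of 5.5 kcal/mol in electronic energy and of 0.7 kcal/mol with zero-point energy: its correction is -4.8 kcal/mol.

Every vibration keeps some energy even at absolute zero, its zero-point energy; one molecule ends as two, so some vibrations have turned into free motion, and the product side holds less zero-point energy.

Over 8,144 computed steps of every class in which one molecule becomes two (up to 24 non-hydrogen atoms), the median correction is -3.8 kcal/mol, four in five from -5.0 kcal/mol to -2.4 kcal/mol; without a class to go by, the estimate is the electronic reaction energy less 3.8 kcal/mol, give or take 1.4 kcal/mol.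

Among 149 counted steps of this class the median correction is -4.4 kcal/mol; -4.9 kcal/mol to -3.6 kcal/mol holds four in five; the step told here stands inside that range.

Knowing the class sharpens the estimate: take 4.4 kcal/mol off the electronic reaction energy of a further step to reach the one with zero-point energy, margin 0.8 kcal/mol (how far that range reaches from its median); the two margins come from how far the corrections scatter; the error of the level itself is in neither.

On this step the coarser rule gives 1.7 kcal/mol against 0.7 kcal/mol computed: 1.0 kcal/mol apart, inside the coarser rule's margin of 1.4 kcal/mol.

The class's rule yields 5.5 kcal/mol less 4.4 kcal/mol, that is 1.1 kcal/mol, and leaves 0.4 kcal/mol to the computed 0.7 kcal/mol: inside the class's margin of 0.8 kcal/mol; the nearer estimate is the class's.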